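Which bonds have to be made and broken in `c1cncc(C/[C:4](=[O+:2]/[O-:9])[CH2:3]c2cccnc2)c1>>c1cncc(C/[C:4]([O:2][OH:9])=[CH:3]\c2cccnc2)c1`? H3-O9 forms and H3-C3 breaks. Those are the two bonds drawn as made and lost, and the one hydrogen H3 belongs to both of them. The step drawn here, read from left to right, is a 1,4-shift of a hydrogen from the syn alkyl group of a carbonyl oxide to its end oxygen.

Now take the left-hand structure slowly. What is the reactant? C4 is double-bonded to O2, O2 carries a formal plus charge, and O2 is bonded to O9, which carries a formal minus charge. That is the carbonyl oxide unit, with C4 as its carbon and O9 as its end oxygen.

What sits on C4? Two groups, and as drawn they are identical: each is a methylene carbon bearing a pyridine ring. One of those methylene carbons is C3, and C3 holds H3 and a second hydrogen. Each pyridine is a six-membered ring with one nitrogen, and it is attached through a ring carbon that has one further ring carbon between it and that nitrogen. So the hydrogen that moves starts on a carbon next to C4, and that carbon also carries a pyridine ring.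

Where does H3 go? Read along the chain C3, C4, O2, O9: H3 leaves the start of that chain and arrives at its end.

And what does the product look like? O9 now carries the former H3, and O2 links O9 to C4, so C4 bears a hydroperoxide group. The formal charges of the reactant are gone: the product is drawn with none. Two more drawn changes come with the shift of H3. C3-C4 rises to a double bond. C4-O2 drops to a single bond.

What is left on the reacting carbons? C3 keeps one hydrogen and its pyridine ring. C4 keeps the other methylene carbon with its pyridine ring, and that group is drawn alike on both sides. The oxygen-oxygen bond stays in place, and both pyridine rings are drawn unchanged.

Energies are electronic, at B3LYP-D3(BJ)/def2-SVP in the gas phase, counted from the minimum at the reactant end of the path; how far a bond has come means the share made of its change in Wiberg bond order between the path's two ends. The barrier comes to 13.6 kcal/mol, the reaction energy to -16.7 kcal/mol. The saddle point in numbers: H3-O9 1.37 Å (bond order 0.36) and H3-C3 1.34 Å (bond order 0.50). At the saddle point the two forming and breaking bonds have come 42% of their way on the mean; its class, 54 steps computed alike, has a median of 44%, with eight of ten from 42% to 48%: this step lies at the lower edge of that span, within a point of its end. Halved at the median of their reaction energies, -17.3 kcal/mol, these steps show a median of 43% at the saddle points of the more downhill half and of 46% in the other half: 3 points apart, the more downhill half the less far along, but step by step the tie is weak (a correlation of +0.27 between reaction energy and progress; under +0.50): in this class the two halves do not part clearly; this step is of the less downhill half. Three classes computed alike, in the order of their median reaction energies, each with that median and with the median of how far the bonds have come at its saddle points: a 1,3-dipolar cycloaddition of a nitrile ylide to a nitrile, 37 steps: -58.2 kcal/mol, 23%; this step's class, 54 steps: -17.3 kcal/mol, 44%; a five-centre loss of nitrous acid from a nitroalkane, 46 steps: +17.8 kcal/mol, 61%. Eight of ten or more of the steps of this step's class keep within 4 points of its median; allow for as much on a next step of the class.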